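Groups at the reacting atoms, straight off the drawing of `C[N+:1](C)([O-:2])[CH2:4][CH2:8]CC#N>>C[N:1](C)[OH:2].N#CC[CH:8]=[CH2:4]`: N1 carries a formal plus charge, two methyl groups and O2, which carries a formal minus charge; C4 is a methylene between N1 and C8; C8 is a methylene too, holding H8 and a cyanomethyl group. As drawn, from left to right, this step is a Cope elimination. Left side: one molecule, `C[N+:1](C)([O-:2])[CH2:4][CH2:8]CC#N`, an amine oxide with a nitrile at the end of its chain. Right side: two molecules. One is the hydroxylamine `C[N:1](C)[OH:2]`, neutral at N1 and O2, with the former H8 now on O2. The other is `[CH2:4]=[CH:8]CC#N`, a nitrile with a terminal alkene, C8 and C4 being its double-bonded carbons. New on the product side: H8-O2 forms. Gone from it: H8-C8 breaks, and C4-N1 breaks. C8-C4 rises to a double bond. For both reaction energies the reactant side's energy is taken off the product side's: a difference between the separate, relaxed molecules of the two sides; the level is B3LYP-D3(BJ)/def2-SVP in the gas phase, for geometries and harmonic frequencies too; the class is one in which one molecule becomes two; free energies are for ideal gases at 298.15 K, each species at 1 atm. For this step the calculation gives a reaction energy of 8.7 kcal/mol in electronic energy and of -7.8 kcal/mol in free energy: its correction is -16.5 kcal/mol. By itself the entropy term is -13.4 kcal/mol: each of the two products has translation and rotation of its own, where the one reactant had a single share; the remaining -3.1 kcal/mol of the correction comes from zero-point energy and thermal enthalpy. Class aside, over 8,144 computed steps in which one molecule becomes two, none larger than 24 non-hydrogen atoms, the middle one of the corrections is -15.1 kcal/mol; four in five stay between -17.1 kcal/mol and -13.3 kcal/mol; without a class to go by, the estimate is the electronic reaction energy less 15.1 kcal/mol, give or take 2.0 kcal/mol. The margin is too narrow for some kinds of splitting, though, which take off about 18 kcal/mol. In this class by itself 66 steps are counted: a median correction of -17.1 kcal/mol, with four in five from -18.4 kcal/mol to -16.2 kcal/mol; the step told here stands inside that range. To estimate the reaction energy in free energy of a further step of this class, take 17.1 kcal/mol off its electronic reaction energy and allow 1.3 kcal/mol, that range's farthest reach from its median; the margins told here describe the correction's spread, not the reaction energy's accuracy. On this step, by the count of molecules alone, 8.7 kcal/mol less 15.1 kcal/mol gives -6.4 kcal/mol, 1.4 kcal/mol from the computed -7.8 kcal/mol: inside the count's margin of 2.0 kcal/mol. The class's rule, worked likewise: 8.7 kcal/mol less 17.1 kcal/mol gives -8.4 kcal/mol, 0.6 kcal/mol from the computed -7.8 kcal/mol, inside the class's margin of 1.3 kcal/mol; of the two the class's rule lands nearer.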